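Let us put the step on the board: `Br[c:2]1o[cH:5][cH:1][cH:7]1.C1COC([CH:3]=[O:4])O1>>Br[C@:2]12O[C@H:5]([CH:1]=[CH:7]1)[C@H:3](C1OCCO1)[O:4]2`.

Two bonds form, C5-C3 and C2-O4. No atom pair comes apart outright. C3-O4 drops to a single bond, C5-C1 drops to a single bond and C7-C2 drops to a single bond, and C1-C7 rises to a double bond. The bromine stays on C2, and the five-membered ring with its two oxygens stays on C3. C2 and C5 then stand joined by three bridges: the old ring oxygen, the pair C1 and C7, and the pair C3 and O4. The step drawn here, read from left to right, is a hetero-Diels-Alder reaction of a diene with a heterodienophile.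

We locate the saddle point and the minima on both sides by optimising at B3LYP-D3(BJ)/def2-SVP in gas phase; every other level is a single point on those structures. At the saddle point the reacting atoms form a ring of six atoms, and the shape is endo. What barrier does this saddle point carry at each level? How far apart do the levels put it? What reaction energy goes with each? Let us fix our terms: what follows is electronic energy at B3LYP-D3(BJ)/def2-SVP in the gas phase, with each barrier counted from the separated molecules, wherever nothing else is named.

We take the shifts first, starting with two levels that share one basis set. For the first of them, in electronic energy in the gas phase, the change from B3LYP-D3(BJ)/def2-SVP to B3LYP/6-31G(d)//B3LYP-D3(BJ)/def2-SVP raises the barrier, counted from the separated molecules, by 7.2 kcal/mol. For the other, in electronic energy in the gas phase, the change from B3LYP-D3(BJ)/def2-SVP to B3LYP-D3(BJ)/6-31G(d)//B3LYP-D3(BJ)/def2-SVP moves the barrier, counted from the separated molecules, by 0.9 kcal/mol: the two values count as about the same. Two levels with a second functional come next. With that functional on the basis set of our geometry, in electronic energy in the gas phase, the change from B3LYP-D3(BJ)/def2-SVP to PBE0-D3(BJ)/def2-SVP//B3LYP-D3(BJ)/def2-SVP lowers the barrier, counted from the separated molecules, by 3.4 kcal/mol. With it on another basis set, in electronic energy in the gas phase, the change from B3LYP-D3(BJ)/def2-SVP to PBE0-D3(BJ)/def2-TZVP//B3LYP-D3(BJ)/def2-SVP moves the barrier, counted from the separated molecules, by 0.2 kcal/mol: the two values count as about the same. One level is left on the board, with a third functional. Taking it up, in electronic energy in the gas phase, the change from B3LYP-D3(BJ)/def2-SVP to ωB97M-V/def2-TZVP//B3LYP-D3(BJ)/def2-SVP raises the barrier, counted from the separated molecules, by 3.0 kcal/mol.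

For the barriers themselves, in the same order of levels, keeping the structures of the saddle point and of the minima on both sides as B3LYP-D3(BJ)/def2-SVP gave them, the barrier in electronic energy above the separated molecules in the gas phase is 15.3 kcal/mol at B3LYP-D3(BJ)/def2-SVP, 22.5 kcal/mol at B3LYP/6-31G(d), 14.4 kcal/mol at B3LYP-D3(BJ)/6-31G(d), 11.9 kcal/mol at PBE0-D3(BJ)/def2-SVP, 15.5 kcal/mol at PBE0-D3(BJ)/def2-TZVP and 18.3 kcal/mol at ωB97M-V/def2-TZVP.

Now the reaction energies, with the level of our geometry at the head of the row. We open with a -0.3 kcal/mol reaction energy between the separate, relaxed molecules of the two sides, in electronic energy at B3LYP-D3(BJ)/def2-SVP in the gas phase. Beside it on the board goes a 6.2 kcal/mol reaction energy between the separate, relaxed molecules of the two sides, in electronic energy at B3LYP/6-31G(d)//B3LYP-D3(BJ)/def2-SVP in the gas phase. The next entry is a -2.2 kcal/mol reaction energy between the separate, relaxed molecules of the two sides, in electronic energy at B3LYP-D3(BJ)/6-31G(d)//B3LYP-D3(BJ)/def2-SVP in the gas phase. Then we write a -7.7 kcal/mol reaction energy between the separate, relaxed molecules of the two sides, in electronic energy at PBE0-D3(BJ)/def2-SVP//B3LYP-D3(BJ)/def2-SVP in the gas phase. After that comes a -3.8 kcal/mol reaction energy between the separate, relaxed molecules of the two sides, in electronic energy at PBE0-D3(BJ)/def2-TZVP//B3LYP-D3(BJ)/def2-SVP in the gas phase. The row closes with a -4.0 kcal/mol reaction energy between the separate, relaxed molecules of the two sides, in electronic energy at ωB97M-V/def2-TZVP//B3LYP-D3(BJ)/def2-SVP in the gas phase.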